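The groups at the reacting atoms can be read directly from the drawing, `COC(=O)[N:5]=[N+:4]=[N-:7].N#CC[CH:1]=[CH2:3]>>COC(=O)[N:5]1[N:4]=[N:7][CH2:3][C@@H:1]1CC#N`. N5 carries the methoxycarbonyl group, and N4 and N7 complete the azide chain, with the formal positive charge on N4 and the formal negative charge on N7. On the alkene, C1 carries a cyanomethyl group, and C3 is a methylene end. The step drawn here, read from left to right, is a 1,3-dipolar cycloaddition of an azide to an alkene. Comparing the two sides as drawn, two bonds must form: N5-C1 and N7-C3. N5-N4 drops to a single bond, and C1-C3 drops to a single bond. The product is a five-membered ring that holds N5, N4, N7, C3 and C1, with the methoxycarbonyl group on N5 and the cyanomethyl group on C1.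

At the saddle point, the reacting atoms form a ring of five atoms. This saddle point and the minima on both sides were optimised at B3LYP-D3(BJ)/def2-SVP, and every other level named below is a single point on those structures. The discussion concerns this one step and ranks no level. How high is the barrier at the level that supplied the structures? What number belongs to the same basis set with the dispersion term removed? What stands there when the basis set is exchanged, and what when another functional is used with the original basis set?

Unless something else is named, an energy here is an electronic energy at B3LYP-D3(BJ)/def2-SVP in the gas phase, and a barrier is counted from the separated molecules. The calculation finds a barrier in electronic energy above the separated molecules at B3LYP-D3(BJ)/def2-SVP in the gas phase that comes to 11.7 kcal/mol. The single point with the dispersion term removed yields a barrier in electronic energy above the separated molecules at B3LYP/def2-SVP//B3LYP-D3(BJ)/def2-SVP in the gas phase that comes to 19.0 kcal/mol. Exchanging the basis set brings a barrier in electronic energy above the separated molecules at B3LYP-D3(BJ)/6-31G(d)//B3LYP-D3(BJ)/def2-SVP in the gas phase that comes to 10.0 kcal/mol. The remaining single point, with another functional, provides a barrier in electronic energy above the separated molecules at ωB97X-D/def2-SVP//B3LYP-D3(BJ)/def2-SVP in the gas phase that comes to 16.5 kcal/mol.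

What separates the two ends of the step at each of these levels? The structures that supplied the barriers give a -30.6 kcal/mol reaction energy in electronic energy between the separate, relaxed molecules of the two sides at B3LYP-D3(BJ)/def2-SVP in the gas phase. The level with the dispersion term removed yields a -23.9 kcal/mol reaction energy in electronic energy between the separate, relaxed molecules of the two sides at B3LYP/def2-SVP//B3LYP-D3(BJ)/def2-SVP in the gas phase. With the basis set exchanged, the computed value is a -32.9 kcal/mol reaction energy in electronic energy between the separate, relaxed molecules of the two sides at B3LYP-D3(BJ)/6-31G(d)//B3LYP-D3(BJ)/def2-SVP in the gas phase. Another functional provides a -36.7 kcal/mol reaction energy in electronic energy between the separate, relaxed molecules of the two sides at ωB97X-D/def2-SVP//B3LYP-D3(BJ)/def2-SVP in the gas phase.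

How large is each shift in the barrier, set against the level of the structures? For the dispersion term, at B3LYP-D3(BJ)/def2-SVP, in electronic energy, the D3(BJ) dispersion term lowers the barrier, counted from the separated molecules, by 7.3 kcal/mol. For the basis set, going from B3LYP-D3(BJ)/def2-SVP to B3LYP-D3(BJ)/6-31G(d)//B3LYP-D3(BJ)/def2-SVP, in electronic energy in the gas phase, lowers the barrier, counted from the separated molecules, by 1.7 kcal/mol. For the other functional, going from B3LYP-D3(BJ)/def2-SVP to ωB97X-D/def2-SVP//B3LYP-D3(BJ)/def2-SVP, in electronic energy in the gas phase, raises the barrier, counted from the separated molecules, by 4.8 kcal/mol. Outside that comparison, ωB97M-V/def2-TZVP gives this step a barrier of 19.1 kcal/mol and a reaction energy of -32.0 kcal/mol on the same geometries.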